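`O=[CH:4][O:6][CH:1]1C[NH:2]1`

The ring of four reacting atoms at the saddle point, N2, C4, O6 and C1, belongs to the step `O=[CH:4][O:6][CH:1]1C[NH:2]1>>O=[CH:4][NH:2]C[CH:1]=[O:6]`. The bonds that change in this step: a carbon-nitrogen bond forms, a carbon-nitrogen bond breaks, a carbon-oxygen bond breaks and a carbon-oxygen single bond becomes a double bond; the members of its class, steps that start from one molecule, drawn from two public data sets and recomputed here, share this pattern. For the class it counts which bonds change and which of them share an atom, nothing else in the molecule; no member has more than 10 non-hydrogen atoms.

The reactant is the formate ester of a hydroxyaziridine, one molecule with a three-membered ring of C1, N2 and an unlabelled methylene carbon. C1 is a ring carbon bearing one hydrogen and the ester oxygen O6. N2 is the ring nitrogen and bears one hydrogen, with no further substituent. O6 is single-bonded to C1 and to C4, and C4 is the formyl carbon, with one hydrogen and a doubly bonded oxygen outside the set of reacting atoms. The methylene carbon, bonded to both C1 and N2, carries two hydrogens. Between these atoms the drawing demands four changes. N2-C4 forms, a new bond from the ring nitrogen to the formyl carbon. C4-O6 breaks, which detaches the formyl carbon from the ester oxygen. C1-N2 breaks, and with it the three-membered ring opens. C1-O6 rises to a double bond. The product is an open chain that is new at both ends: C1 now bears a doubly bonded O6 and one hydrogen, an aldehyde group, and N2 bears the formyl group, as part of a formamide group, and one hydrogen.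

One level throughout, B3LYP-D3(BJ)/def2-SVP, gas phase, geometries and harmonic frequencies included; in this class one molecule passes through the saddle point; each barrier is taken from the minimum at the reactant end of the path. Vibrations keep half a quantum each even at absolute zero: the zero-point energy; its change on the way to the saddle point goes into the barrier. This step has an electronic barrier of 37.7 kcal/mol; with zero-point energy it stands at 36.0 kcal/mol: a correction of -1.7 kcal/mol. Among 123 steps of this class the correction runs from -2.9 kcal/mol to -1.2 kcal/mol in four cases of five, with -1.9 kcal/mol as its median; the step told here lies inside that range. Taking 1.9 kcal/mol off the electronic barrier of each of these steps gave the one with zero-point energy to within 1.0 kcal/mol in at least four cases in five: the margin to keep. For this step the median correction gives 35.8 kcal/mol, the computed barrier 36.0 kcal/mol: a gap of 0.2 kcal/mol, inside the margin.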